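Of the two new bonds, which one is doing the work at the saddle point, and how high does that saddle stand?

The step as drawn: `c1csc([C:9]#[N+:5][O-:3])c1.C[Se][CH:8]=[CH2:4]>>C[Se][C@H:8]1[O:3][N:5]=[C:9](c2cccs2)[CH2:4]1`.

The step drawn here, read from left to right, is a 1,3-dipolar cycloaddition of a nitrile oxide to an alkene.

Partner A is `[O-:3][N+:5]#[C:9]c1cccs1`, which bears O3, N5 and C9, and partner B is `[CH2:4]=[CH:8][Se]C`, which bears C4 and C8.

Reading the drawing: N5 sits between C9 and O3, and C9 carries the thiophene ring. On the other side, C4 is a terminal methylene end, doubly bonded to C8, and C8 carries the selenium with its methyl group. Two bonds form, C9-C4 and O3-C8, so the product holds a five-membered ring. C4-C8 drops to a single bond, and C9-N5 drops to a double bond. Each new bond has one end at a carbon with a group on it: C9 for C9-C4, C8 for O3-C8.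

Open questions: do the two new bonds grow at one pace, or does one run ahead? Does charge pass between the partners, and in which direction? Is there a stop on the way?

Now the saddle point, where the reacting atoms form a ring of five atoms. The optimised structure has 2.17 Å for C9-C4 and 2.50 Å for O3-C8 at the transition state. For scale, compare C9-C4 at 1.51 Å at the product end of the path and O3-C8 at 1.43 Å.

The charges are IAO charges and the bond orders are of Wiberg's kind, in the IAO basis, at B3LYP-D3(BJ)/def2-SVP.

How far has each new bond come? The bond order of C9-C4 at the transition state, 0.31, is larger than that of O3-C8, 0.17. C9-C4 has made 31% of its change in bond order at the transition state, and O3-C8 has made 18% of its change in bond order. Along the path O3-C8 lags behind C9-C4, with a synchronicity of 0.73 at the transition state.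

And the bonds already in place? The saddle point has a C9-N5 bond order of 2.03 at the transition state, a C4-C8 bond order of 1.64 and an O3-N5 bond order of 1.40.

Which partner gives electrons? Partner B has given up 0.08 e of charge at the transition state, and partner A has taken up 0.08 e of charge at the transition state.

What is the motion across the saddle? The structure has a single imaginary frequency of 379i cm-1, and of the stretching of the two forming bonds in the imaginary mode, C9-C4 makes up 71%.

Where between reactant and product does all this lie? The saddle point is early, and the path has a single stage.

Now the height. The setting, unless another is named: free energy (low modes after Grimme, 1 atm), M06-2X/def2-TZVP//B3LYP-D3(BJ)/def2-SVP, the gas phase, with a barrier measured from the separated molecules. The calculation gives a 28.9 kcal/mol barrier at M06-2X/def2-TZVP//B3LYP-D3(BJ)/def2-SVP in the gas phase, in free energy (low modes after Grimme, 1 atm), above the separated molecules.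

Where does the step end? The computed end point comes with a reaction energy of -29.2 kcal/mol at M06-2X/def2-TZVP//B3LYP-D3(BJ)/def2-SVP in the gas phase, in free energy (low modes after Grimme, 1 atm), between the separate, relaxed molecules of the two sides.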